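`[F-:6].C1C[CH:4]1[CH2:1][Br:2]`

Let us start with the bonds. F6-H4 forms, H4-C4 breaks, C1-Br2 breaks, and C4-C1 rises to a double bond. On the board we have the fluoride ion `[F-]` and the bromide `BrCC1CC1`; with the labels in place the whole step is `[F-:6].C1C[CH:4]1[CH2:1][Br:2]>>[FH:6].[Br-:2].C1C[C:4]1=[CH2:1]`.

We read the drawing slowly. H4 sits on C4, a carbon of the three-membered ring. C1 is the methylene carbon outside the ring, and it carries Br2. The anion takes H4, Br2 departs with the negative charge, and what remains is `C=C1CC1`, a double bond from a ring carbon to a methylene end, next to `F` and `[Br-]`. In the calculation the transition state has the anti shape.

What do we want to know? How high is the saddle point above the two reactants? And does one saddle point give one number, or several?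

Before we write any energy on the board we fix the convention: barriers are counted from the separated molecules; the geometries were optimised in that medium too; unless something else is named they are given in electronic energy, in a conductor-like polarizable continuum model of acetonitrile, at ωB97M-V/def2-TZVP//B3LYP-D3(BJ)/ma-def2-SVP (no p functions on hydrogen).

With that settled, the optimised saddle point stands at a barrier of 14.4 kcal/mol in electronic energy above the separated molecules at ωB97M-V/def2-TZVP//B3LYP-D3(BJ)/ma-def2-SVP (no p functions on hydrogen) in a conductor-like polarizable continuum model of acetonitrile.

Now we keep the geometries and change only the way the energy is evaluated on them. What do the other levels say? Side by side, the barrier in electronic energy above the separated molecules in a conductor-like polarizable continuum model of acetonitrile, always with the saddle point and the minima on both sides as optimised at B3LYP-D3(BJ)/ma-def2-SVP (no p functions on hydrogen), comes to 18.5 kcal/mol at B3LYP-D3(BJ)/ma-def2-SVP (no p functions on hydrogen), 14.6 kcal/mol at M06-2X/def2-TZVP, 15.5 kcal/mol at ωB97X-D/def2-TZVP and 14.4 kcal/mol at ωB97M-V/def2-TZVP.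

Four numbers, then, for one and the same structure, and we write each of them with its label beside it.

The medium comes next, and here we compare with the isolated species. How does the surrounding continuum act on a step that begins with a bare anion? For the first medium, going from the gas phase to a conductor-like polarizable continuum model of dichloromethane at B3LYP-D3(BJ)/ma-def2-SVP (no p functions on hydrogen), both on the geometries optimised in a conductor-like polarizable continuum model of acetonitrile, in electronic energy, raises the barrier, counted from the separated molecules, by 34.3 kcal/mol. For the medium of the geometries themselves, going from the gas phase to a conductor-like polarizable continuum model of acetonitrile at B3LYP-D3(BJ)/ma-def2-SVP (no p functions on hydrogen), both on the geometries optimised in a conductor-like polarizable continuum model of acetonitrile, in electronic energy, raises the barrier, counted from the separated molecules, by 37.5 kcal/mol. And for the third medium, going from the gas phase to a conductor-like polarizable continuum model of water at B3LYP-D3(BJ)/ma-def2-SVP (no p functions on hydrogen), both on the geometries optimised in a conductor-like polarizable continuum model of acetonitrile, in electronic energy, raises the barrier, counted from the separated molecules, by 38.1 kcal/mol. The def2-TZVP basis has no diffuse functions, and so puts the fluoride ion too high in energy. B3LYP-D3(BJ)/ma-def2-SVP has them, and is the better guide here: it gives this step an electronic barrier of 18.5 kcal/mol above the separated molecules.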